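Which bonds change in this step, and how do I read that from the drawing?

Start with the groups on and next to the reacting atoms: in `C[C@@H:3]1[CH:6]=[C:9](CC#N)[CH2:7][C:4]1=[O:2]>>C/[CH:3]=[CH:6]/[C:9](CC#N)=[CH2:7].[C-:4]#[O+:2]`, C3 bears a methyl group and one hydrogen, C7 is a methylene carbon, and C9, the neighbour of C7, bears a cyanomethyl group.

The step drawn here, read from left to right, is a cheletropic loss of carbon monoxide from a cyclic ketone to a diene.

The reactant is a five-membered ring of C3, C6, C9, C7 and C4, with the carbonyl at C4 and a double bond between C6 and C9. C4 is bonded to C3 and to C7, and these are the two bonds that break: C3-C4 and C7-C4. The carbonyl carbon C4 leaves with O2 as carbon monoxide. C4-O2 is drawn double in the ketone and triple in carbon monoxide, which carries a formal negative charge on C4 and a formal positive charge on O2. In the open chain, C3-C6 rises to a double bond, C9-C7 rises to a double bond, and C6-C9 drops to a single bond. C3 is a stereocentre in the ketone. In the diene, the C3-C6 double bond is drawn trans, with the methyl group on C3 opposite C9.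

The barriers told here are electronic energies, all at B3LYP-D3(BJ)/def2-SVP; every barrier is taken from the reactant at its lowest located minimum; the structures are the gas-phase ones throughout, and a solvent model is laid on them in single-point calculations. In a conductor-like polarizable continuum model of acetonitrile this step's barrier is 54.5 kcal/mol; in the SMD (solvation model based on density) continuum model of acetonitrile it is 56.0 kcal/mol: a change of +1.5 kcal/mol. Among the steps counted for the class, 453 in all, the shifts centre on a median of +1.3 kcal/mol, with eight of ten inside +1.0 kcal/mol to +2.1 kcal/mol; this step, itself counted, lies within that span. When a further step of the class is taken up, the class's rule gives that step's barrier in the SMD model of acetonitrile as the one in the conductor-like model of acetonitrile plus 1.3 kcal/mol; the margin that goes with the estimate is 0.8 kcal/mol, the span's greatest distance from the median; the margin speaks of the shift alone and leaves open whether either model is right; the margin of this class is larger than half of its median shift (0.8 kcal/mol against 1.3 kcal/mol): in eight of ten counted steps the barrier shifts the same way, by +1.0 kcal/mol at one end and +2.1 kcal/mol at the other. On the present step 54.5 kcal/mol plus 1.3 kcal/mol comes out at 55.8 kcal/mol; computed in the SMD model of acetonitrile, the barrier is 56.0 kcal/mol, so that 0.2 kcal/mol lies between the two, inside the margin; the barrier in the conductor-like model of acetonitrile, left as it is, lies 1.5 kcal/mol from the value computed in the SMD model of acetonitrile.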